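I start with what is drawn. The dipole is `C[C:6]#[N+:7][O-:3]`. C6 carries a methyl group and is triply bonded to N7. N7 bears the formal positive charge, O3 the negative one. The partner is `O=C1CC[CH:4]=[C:9]1Br`, a five-membered ring ketone. C9 sits next to the carbonyl carbon and carries the bromine. C4 carries one hydrogen and is joined to a ring methylene.

Now the fork. The dipole has two ends, C6 and O3, and the alkene has two carbons, C4 and C9. On path 2, C6-C9 forms and O3-C4 forms, which gives `C[C:6]1=[N:7][O:3][C@@H:4]2CCC(=O)[C@:9]12Br`. On path 1, C6-C4 forms and O3-C9 forms, which gives `C[C:6]1=[N:7][O:3][C@@:9]2(Br)C(=O)CC[C@@H:4]12`. In both products C6-N7 drops to a double bond. In both, the alkene bond between C4 and C9 drops to a single bond. In both transition states the reacting atoms make a ring of five atoms. What differs is which end of the dipole meets the carbon that holds the bromine.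

What would one say from the structures alone? The forecaster reasoned that C6 with its methyl group is the larger end of the dipole and that O3 is the small one. It reasoned that C9 would become a quaternary carbon once the ring closes. The forecaster thought that C4 is the open position of the enone, the place where a carbon partner should attach. On path 1 the small oxygen would close onto C9 and the methyl group would stay away from the bromine. On path 2 the forecaster pictured the methyl-bearing C6 pushing against bromine and ketone at C9, and it expected repulsion between bromine and methyl there. The forecaster expected that path 1 would have the lower barrier, by a moderate but clear margin.

I need energies now, and I fix the convention: barriers are counted from the separated molecules; unless something else is named they are given in electronic energy, in the gas phase, at ωB97M-V/def2-TZVP//B3LYP-D3(BJ)/def2-SVP. On the ordering, the blind forecast that path 1 would have the lower barrier does not hold: the barrier in electronic energy above the separated molecules at ωB97M-V/def2-TZVP//B3LYP-D3(BJ)/def2-SVP in the gas phase on path 1, 14.9 kcal/mol, is higher than that on path 2, 9.9 kcal/mol. As for the size of the separation, the blind forecast of 3.0 kcal/mol for the gap by which path 1 would lie below the other, both barriers taken in electronic energy above the separated molecules at ωB97M-V/def2-TZVP//B3LYP-D3(BJ)/def2-SVP in the gas phase, came out 8.0 kcal/mol too large.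

I commit to the verdict. Path 2 is favoured over path 1, of the paths computed. For the gap itself, the barrier in electronic energy above the separated molecules at ωB97M-V/def2-TZVP//B3LYP-D3(BJ)/def2-SVP in the gas phase of path 1 lies 5.0 kcal/mol above that of path 2.

Next I follow each path to its saddle point. One definition is due: by bond order is meant the Wiberg bond order in the IAO basis, at B3LYP-D3(BJ)/def2-SVP. I take path 2. Its optimised saddle point has 2.21 Å for C6-C9 and 2.12 Å for O3-C4 at the transition state of path 2. How far have the two new bonds come? C6-C9 has made 29% of its change in bond order, and O3-C4 has made 34% of its change in bond order. On their sequence, O3-C4 and C6-C9 are about equally far along at the transition state of path 2.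

Now path 1. Here the geometry shows 2.08 Å for C6-C4 and 2.46 Å for O3-C9 at the transition state of path 1. C6-C4 has made 36% of its change in bond order, and O3-C9 has made 17% of its change in bond order. I ask again about the sequence: at the transition state of path 1, C6-C4 is further along than O3-C9.

Where do the saddle points lie along the way from reactants to products? The transition state is early in both paths.

What about the product side? In the calculation, the reaction energy in electronic energy between the separate, relaxed molecules of the two sides at ωB97M-V/def2-TZVP//B3LYP-D3(BJ)/def2-SVP in the gas phase on path 2, -45.2 kcal/mol, is lower than that on path 1, -43.2 kcal/mol.

One check remains, the barriers at the level of the geometries themselves. There, the barrier in electronic energy above the separated molecules at B3LYP-D3(BJ)/def2-SVP in the gas phase on path 1, 9.4 kcal/mol, is higher than that on path 2, 5.9 kcal/mol.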